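The question is how high the barrier of the step `C[N+:1](C)([O-:7])[CH2:2]/[CH:4]=[CH:9]/C=O>>C[N:1](C)[O:7][C@H:9](C=O)[CH:4]=[CH2:2]` comes out at each of the three levels of theory used on its geometries.

The bond C9-O7 has to form and the bond C2-N1 has to break. As drawn, from left to right, this step is a [2,3]-Meisenheimer rearrangement of an allylic amine oxide. In the reactant, N1 carries two methyl groups, the positive formal charge, O7 with the negative formal charge, and the methylene carbon C2. C2 is joined to C4, C4 is double-bonded to C9, and C9 carries the aldehyde group. In the product, O7 stands between N1 and C9, and both formal charges are gone. C4-C2 rises to a double bond and C9-C4 drops to a single bond, which leaves a vinyl group on C9 beside O7 and the aldehyde group.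

The saddle point and the minima on both sides were optimised at B3LYP-D3(BJ)/def2-SVP. The saddle point has the s-cis shape: the oxygen of the carbonyl group on C9 lies on the same side of its bond to C9 as the double bond C9-C4. The levels M06-2X/6-31G(d) and ωB97X-D/6-311+G(d,p) enter as single points on those geometries. How high is the barrier at the geometry's own level? What do the two single-point levels give for this step? How far does each of them stand from the geometry's own level?

Energies are given in electronic energy at B3LYP-D3(BJ)/def2-SVP in the gas phase and a barrier is counted from the reactant at its lowest located minimum, unless something else is named. The calculation assigns this step a 10.5 kcal/mol barrier at B3LYP-D3(BJ)/def2-SVP in the gas phase, in electronic energy, above the reactant at its lowest located minimum. The first single-point level yields a 23.2 kcal/mol barrier at M06-2X/6-31G(d)//B3LYP-D3(BJ)/def2-SVP in the gas phase, in electronic energy, above the reactant at its lowest located minimum. The second one yields a 22.5 kcal/mol barrier at ωB97X-D/6-311+G(d,p)//B3LYP-D3(BJ)/def2-SVP in the gas phase, in electronic energy, above the reactant at its lowest located minimum.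

Now the two ends of the step, the amine oxide and the rearranged product. Their minima are separated by a -9.8 kcal/mol reaction energy at B3LYP-D3(BJ)/def2-SVP in the gas phase, in electronic energy, between the reactant and the product, each at its lowest located minimum. The first single-point level gives them a -9.7 kcal/mol reaction energy at M06-2X/6-31G(d)//B3LYP-D3(BJ)/def2-SVP in the gas phase, in electronic energy, between the reactant and the product, each at its lowest located minimum. The second one gives them a -5.8 kcal/mol reaction energy at ωB97X-D/6-311+G(d,p)//B3LYP-D3(BJ)/def2-SVP in the gas phase, in electronic energy, between the reactant and the product, each at its lowest located minimum.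

What remains is the distance between each single-point barrier and the barrier at the geometry's own level, in the same order of levels. From B3LYP-D3(BJ)/def2-SVP to M06-2X/6-31G(d)//B3LYP-D3(BJ)/def2-SVP the barrier, counted from the reactant at its lowest located minimum, rises by 12.7 kcal/mol; both barriers are in electronic energy in the gas phase. For the second single-point level, from B3LYP-D3(BJ)/def2-SVP to ωB97X-D/6-311+G(d,p)//B3LYP-D3(BJ)/def2-SVP the barrier, counted from the reactant at its lowest located minimum, rises by 12.0 kcal/mol; both barriers are in electronic energy in the gas phase.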